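`C1CCC([C@@H:3]([CH:6]=[CH2:8])[S:5][C:4]#[N:1])C1>>C1CCC(/[CH:3]=[CH:6]/[CH2:8][N:1]=[C:4]=[S:5])C1`

`c1ccc([C@@H:3]([CH:6]=[CH2:8])[S:5][C:4]#[N:1])nc1>>c1ccc(/[CH:3]=[CH:6]/[CH2:8][N:1]=[C:4]=[S:5])nc1`

The two reactions drawn here belong to one class: read from left to right, each is a [3,3]-sigmatropic rearrangement of an allylic cyanate or thiocyanate to an isocyanate or isothiocyanate.

The single change between the two structures is the group on C3: the cyclopentyl member carries a saturated five-membered carbon ring there, the 2-pyridyl member a six-membered ring with one nitrogen atom, joined to C3 through the ring carbon next to that nitrogen. The rest of the two reactants is identical. Each is an allylic thiocyanate in which the stereocentre C3 bears S5 of the thiocyanate group, the vinyl group of C6 and C8, and the varied ring. In both reactions N1-C8 forms, joining the nitrile nitrogen to the terminal vinyl carbon, and S5-C3 breaks. C3-C6 rises to a double bond and C6-C8 drops to a single bond. C4-S5 rises to a double bond, while N1-C4, drawn triple in the reactant, is drawn double in the product. The atoms N1, C4, S5, C3, C6 and C8 form a ring of six atoms at the transition state. The varied group stands directly on C3, an atom that loses its bond to S5. Each product is an allylic isothiocyanate: C8 is a methylene carbon bearing the isothiocyanate group through N1, and the varied ring stands on C3 of a trans double bond.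

The two barriers have one kind of zero: the reactant at its lowest located minimum; every barrier below is an electronic energy in the gas phase; no structure is optimised anew for either level: the geometries are those of B3LYP-D3(BJ)/def2-SVP; no lower barrier is named where the two lie within 1.0 kcal/mol.

At M06-2X/def2-TZVP the barrier is 23.8 kcal/mol for the cyclopentyl member and 21.8 kcal/mol for the 2-pyridyl member, a gap of 2.0 kcal/mol with the 2-pyridyl member as the lower.

The cyclopentyl member comes to a barrier of 24.8 kcal/mol at ωB97M-V/def2-TZVP, the 2-pyridyl member to one of 23.0 kcal/mol: the two lie 1.8 kcal/mol apart, and the 2-pyridyl member has the lower barrier.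

The cyclopentyl member's barrier moves by +1.0 kcal/mol from M06-2X/def2-TZVP to ωB97M-V/def2-TZVP, the 2-pyridyl member's by +1.2 kcal/mol; the 2-pyridyl member's barrier less the cyclopentyl member's makes a gap of -2.0 kcal/mol before the change and of -1.8 kcal/mol after, a move of 0.2 kcal/mol.

Taking the counted pairs of the class together, 206 pairs of 148 reactions, 2.4 kcal/mol is the median size of a barrier's move and 0.2 kcal/mol that of a gap's; eight of ten gaps move by 0.3 kcal/mol or less; 139 of the pairs have a gap that is called at M06-2X/def2-TZVP: at ωB97M-V/def2-TZVP the order is kept in 134 of these, turned round in none and too close to call in 5; the count holds this pair too.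

For a further pair of this class, the gap at ωB97M-V/def2-TZVP is estimated as the gap at M06-2X/def2-TZVP, plus or minus 0.3 kcal/mol in eight cases of ten; a barrier by itself moves by 2.4 kcal/mol in the median, at least twice as far as a gap (0.2 kcal/mol); these numbers leave aside how near either level comes to the truth.

With 0.2 kcal/mol, the move of this pair's gap lies within the 0.3 kcal/mol that eight of ten keep; the 2-pyridyl member has the lower barrier at M06-2X/def2-TZVP and at ωB97M-V/def2-TZVP alike: the order holds.

How often such an estimate holds was counted on some computed cases of the class; for further cases it may hold less often.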